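`N#C[C@H:3]1[C:2](=O)[CH:4]=[C:8]1c1ccccn1`

Which bonds between the labelled atoms C2, C3, C4 and C8 have to be made and which broken in `N#C[C@H:3]1[C:2](=O)[CH:4]=[C:8]1c1ccccn1>>N#C/[CH:3]=[C:8](/c1ccccn1)[CH:4]=[C:2]=O`?

The step drawn here, read from left to right, is an electrocyclic ring opening of a cyclobutenone to a vinylketene.

One bond breaks: C2-C3, which joins the carbonyl carbon C2 to C3. No pair of atoms that stands apart on the left is joined on the right, so the step forms no new connection between atoms. The remaining changes lie in the bonds between atoms that stay joined. C2-C4 rises to a double bond. C8-C3 rises to a double bond. C4-C8 drops to a single bond.

What is each molecule? The reactant is a ketone in a four-membered carbocycle, with one double bond in that ring and two substituents on its saturated and unsaturated carbons. The product has lost this ring and is an open chain, with a ketene at one end and an alkene carbon bearing a nitrile at the other.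

What sits at the reacting atoms? The cyano group and one hydrogen stand on C3, and a pyridyl group, attached through the ring carbon next to its nitrogen, stands on C8. C4 carries one hydrogen. On the left C3 is a stereocentre. On the right that stereocentre is gone, and the cyano group and the pyridyl group are drawn on opposite sides of the C8-C3 double bond.

In this class one molecule becomes another; both reaction energies are taken between the minima at the two ends of the path, the reactant side's energy being taken off the product side's; everything here is at B3LYP-D3(BJ)/def2-SVP in the gas phase, the geometries and harmonic frequencies too. This step has an electronic reaction energy of -7.6 kcal/mol; with zero-point energy it stands at -8.4 kcal/mol: a correction of -0.8 kcal/mol. Every vibration keeps some energy even at absolute zero, its zero-point energy; as many molecules leave as entered, and what changes is how stiff the vibrations are. For the 550 computed steps of whatever class in which one molecule becomes another, the largest with 23 non-hydrogen atoms, around a median of +0.3 kcal/mol, four in five of the corrections lie from -1.0 kcal/mol to +2.1 kcal/mol; without a class to go by, the estimate is the electronic reaction energy itself, give or take 1.8 kcal/mol. Counting this class alone, 127 steps give a median correction of -0.9 kcal/mol, four in five between -1.3 kcal/mol and -0.5 kcal/mol; this step's own correction lies inside that range. On a further step of the class the estimate of the reaction energy with zero-point energy is its electronic reaction energy less 0.9 kcal/mol, give or take 0.4 kcal/mol (how far that range reaches from its median); it is the correction's spread that the margin measures: how accurate the reaction energy is at this level is another matter. This step by the coarser rule: -7.6 kcal/mol unchanged, against -8.4 kcal/mol from the calculation, a gap of 0.8 kcal/mol, inside that rule's margin of 1.8 kcal/mol. By the class's median, -7.6 kcal/mol less 0.9 kcal/mol, the estimate for this step is -8.5 kcal/mol: a gap of 0.1 kcal/mol to the computed -8.4 kcal/mol, inside the class's margin of 0.4 kcal/mol; here the class's rule comes nearer.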